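Before any energy, what can be trusted from the drawing alone? The step as drawn is `C/[N:4]=[N+:3](\C)[N-:9]C(=O)C(F)(F)F.C[Se][CH:5]=[CH2:1]>>C[Se][C@H:5]1[N:4](C)[N:3](C)[N:9](C(=O)C(F)(F)F)[CH2:1]1`. On the left, N4 carries a methyl group and a double bond to N3. N3 carries a second methyl group and the positive charge, and N9 carries the negative charge and the trifluoroacetyl group. In the other molecule, C5 bears the methylseleno group and C1 is the methylene end. The step drawn here, read from left to right, is a 1,3-dipolar cycloaddition of an azimine to an alkene. N4-C5 forms and N9-C1 forms. N4-N3 drops to a single bond, and C5-C1 drops to a single bond. The product holds a five-membered ring of three nitrogens and two carbons. The transition state has the endo shape.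

What could be said about the climb from these structures alone? The forecaster reasoned that the trifluoroacetyl group would lower the frontier orbitals of the dipole. It reasoned that the selenium donor would make the pairing of the filled alkene orbital with the empty dipole orbital favourable. The forecaster judged the nitrogen-nitrogen pi bond to be weak. It concluded that the dipole should be reactive. And the overall change? The forecaster argued that two new carbon-nitrogen sigma bonds would replace two pi bonds. It expected the formal charges to disappear. The forecaster concluded that the step should be strongly downhill.

A number needs a convention first: energies are given in electronic energy at ωB97M-V/def2-TZVP//B3LYP-D3(BJ)/def2-SVP in the gas phase, unless something else is named, and a barrier is counted from the separated molecules. How high, then, is the saddle point? The calculation finds a 13.8 kcal/mol barrier in electronic energy above the separated molecules at ωB97M-V/def2-TZVP//B3LYP-D3(BJ)/def2-SVP in the gas phase. The blind forecast of 15.0 kcal/mol for the barrier in electronic energy above the separated molecules at ωB97M-V/def2-TZVP//B3LYP-D3(BJ)/def2-SVP in the gas phase was 1.2 kcal/mol too high, which counts as a hit.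

Is that count tied to its starting point? The two partners also form a complex, and that minimum is a zero of its own. The second count yields a 22.1 kcal/mol barrier in electronic energy above the complex of the two partners at ωB97M-V/def2-TZVP//B3LYP-D3(BJ)/def2-SVP in the gas phase. How far apart do the two zeros lie at the level of the geometry? Counted from the complex of the two partners the barrier in electronic energy at B3LYP-D3(BJ)/def2-SVP in the gas phase is 11.5 kcal/mol higher than counted from the separated molecules. One caution: in a basis of this size each partner borrows the other's basis functions once the two are close, which lowers the complex and the transition state by a few kcal/mol against the separated molecules (basis-set superposition).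

A sceptic asks next what the method contributes, with the structures left untouched. Keeping the structures of the saddle point and of the minima on both sides as B3LYP-D3(BJ)/def2-SVP gave them, the barrier in electronic energy above the separated molecules in the gas phase is 4.6 kcal/mol at B3LYP-D3(BJ)/def2-SVP, 3.6 kcal/mol at PBE0-D3(BJ)/def2-SVP, 8.3 kcal/mol at ωB97X-D/def2-SVP, 15.2 kcal/mol at ωB97X-D/def2-TZVP and 13.8 kcal/mol at ωB97M-V/def2-TZVP. Taking the shifts one at a time, in electronic energy in the gas phase, the change from B3LYP-D3(BJ)/def2-SVP to PBE0-D3(BJ)/def2-SVP//B3LYP-D3(BJ)/def2-SVP moves the barrier, counted from the separated molecules, by 1.0 kcal/mol, which counts as about the same. A second comparison remains, and there in electronic energy in the gas phase, the change from B3LYP-D3(BJ)/def2-SVP to ωB97X-D/def2-SVP//B3LYP-D3(BJ)/def2-SVP raises the barrier, counted from the separated molecules, by 3.7 kcal/mol. In the third, in electronic energy in the gas phase, the change from B3LYP-D3(BJ)/def2-SVP to ωB97X-D/def2-TZVP//B3LYP-D3(BJ)/def2-SVP raises the barrier, counted from the separated molecules, by 10.5 kcal/mol.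

Where does the step lead? The path has a reaction energy in electronic energy between the minima at the two ends of the path at B3LYP-D3(BJ)/def2-SVP in the gas phase that comes to -26.7 kcal/mol. It also has a reaction energy in electronic energy between the minima at the two ends of the path at ωB97M-V/def2-TZVP//B3LYP-D3(BJ)/def2-SVP in the gas phase that comes to -28.2 kcal/mol. Beside these stands a reaction energy in electronic energy between the separate, relaxed molecules of the two sides at ωB97M-V/def2-TZVP//B3LYP-D3(BJ)/def2-SVP in the gas phase that comes to -43.1 kcal/mol. The blind forecast of -34.0 kcal/mol for the reaction energy in electronic energy between the separate, relaxed molecules of the two sides at ωB97M-V/def2-TZVP//B3LYP-D3(BJ)/def2-SVP in the gas phase was 9.1 kcal/mol too high.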